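`[F-:3].C/C=C/[CH2:5][Br:4]`

On seeing the structures, the forecaster thought of a bimolecular substitution at a saturated carbon, in which the fluoride would come in at C5 from the side opposite the bromine. The drawn reaction is `[F-:3].C/C=C/[CH2:5][Br:4]>>C/C=C/[CH2:5][F:3].[Br-:4]`: F3-C5 forms, C5-Br4 breaks, and the rest of the skeleton is drawn the same on both sides of the arrow. The carbon under attack is a methylene group that stands next to a double bond, with a methyl group at the other end of that double bond.

The forecaster reasoned that a primary allylic carbon should leave its back side open to the incoming anion. It reasoned further that the neighbouring double bond would overlap with the forming and the breaking bond and should thereby ease the climb. The remote methyl group was thought to matter only slightly. The fluoride was expected to be a strong nucleophile in the given medium, and bromide was expected to leave readily. The forecaster assumed that the climb would start from the ion-dipole complex of the two reactants. For the geometry, the forecaster pictured a stretched bond from carbon to bromine and a fluorine still some way from its final distance. The forecaster judged that the stretch on one side would be proportionally comparable to the approach on the other, so that the transition state should be central.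

To name the two reactants as the calculation treats them: partner A is `[F-:3]`, which bears F3, and partner B is `C/C=C/[CH2:5][Br:4]`, which bears Br4 and C5. The geometry comes before any energy. In the optimised structures the breaking bond begins as C5-Br4 measuring 2.03 Å at the reactant end of the path, and the saddle point has C5-Br4 measuring 2.51 Å at the transition state. For this stretched bond, the forecast of 2.45 Å for C5-Br4 came out 0.06 Å too short, which counts as a hit. On the other side of the carbon, the saddle point shows F3-C5 measuring 2.30 Å, against F3-C5 measuring 1.43 Å at the product end of the path. The blind forecast of 2.05 Å for F3-C5 at the transition state came out 0.25 Å too short. The three reacting atoms enclose an angle F3-C5-Br4 of 158° at the transition state, and the vibrational analysis of this structure returns a single imaginary frequency of 274i cm-1.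

The climb itself needs a convention, stated once: the level is ωB97M-V/def2-TZVP//B3LYP-D3(BJ)/ma-def2-SVP (with p functions on hydrogen) in a conductor-like polarizable continuum model of acetonitrile and the energies are given in electronic energy, unless something else is named; a barrier is counted from the complex of the two partners; the geometries were optimised in that medium too. From the complex to the saddle point the calculation finds a barrier of 8.8 kcal/mol in electronic energy above the complex of the two partners at ωB97M-V/def2-TZVP//B3LYP-D3(BJ)/ma-def2-SVP (with p functions on hydrogen) in a conductor-like polarizable continuum model of acetonitrile. Regarding that height, the blind forecast of 10.0 kcal/mol for the barrier in electronic energy above the complex of the two partners at ωB97M-V/def2-TZVP//B3LYP-D3(BJ)/ma-def2-SVP (with p functions on hydrogen) in a conductor-like polarizable continuum model of acetonitrile came out 1.2 kcal/mol too high, which counts as a hit. Beyond the saddle point the path ends with a reaction energy of -29.3 kcal/mol in electronic energy between the minima at the two ends of the path at ωB97M-V/def2-TZVP//B3LYP-D3(BJ)/ma-def2-SVP (with p functions on hydrogen) in a conductor-like polarizable continuum model of acetonitrile.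

How far have the two bonds come at the saddle point? Here a second convention applies: the bond orders are of Wiberg's kind, in the IAO basis and the charges are IAO charges, at B3LYP-D3(BJ)/ma-def2-SVP (with p functions on hydrogen). The analysis assigns F3-C5 with a bond order of 0.16 at the transition state and C5-Br4 with a bond order of 0.46. Set against the product values, F3-C5 has covered 19% of the way to its product bond order, while C5-Br4 has covered 49% of the way to its product bond order. For the pair of bonds as a whole, the two forming and breaking bonds have made 34% of their change in bond order on average. The charges tell of the same structure: the bromine goes from Br4 with a charge of -0.18 e at the reactant end of the path to Br4 with a charge of -0.62 e at the transition state, and the fluorine from F3 with a charge of -1.00 e at the reactant end of the path to F3 with a charge of -0.87 e at the transition state. As to where the saddle point lies along the path, the blind forecast that the transition state would be central does not hold: the saddle point is early.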